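The bonds to be made in `C/[CH:4]=[CH:3]/[CH:1]=[CH2:5].CCOC(=O)[C:2]#[C:6]C(F)(F)F>>CCOC(=O)[C:2]1=[C:6](C(F)(F)F)[C@@H:4](C)[CH:3]=[CH:1][CH2:5]1` are C5-C2 and C4-C6, and each joins an end of the carbon chain C4, C3, C1, C5 to a carbon of the alkyne. C4 carries the methyl group, C2 the ester group and C6 the trifluoromethyl group. C5-C1 drops to a single bond and C3-C4 drops to a single bond, while C1-C3 rises to a double bond. C2-C6, a triple bond in the alkyne, stands as a double bond in the product. The new ring holds six carbon atoms: C1, C3, C4, C6, C2 and C5. The step drawn here, read from left to right, is a Diels-Alder reaction with an alkyne as the dienophile. Turning an acyl group about its bond to the alkyne carbon can give more than one saddle point, and only one of them is given here, so its barrier is not shown to be the lowest; in a check of twelve reactions of ester and ketone alkynes (b3lyp-d3bj with def2-svp, three starts each, one group turned) two or three were found, the next about as high as the lowest on ten.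

The saddle point of this step and the minima on both sides were optimised at B3LYP-D3(BJ)/def2-SVP, and at that saddle point the reacting atoms form a ring of six atoms. Every other level named below is a single point on those structures. How high does the saddle point stand above the separated molecules? How far does that number differ from level to level? And what energy lies between the two sides?

Unless something else is named, barriers are counted from the separated molecules and given in electronic energy, in the gas phase, at B3LYP-D3(BJ)/def2-SVP. The step as optimised has a barrier that comes to 8.4 kcal/mol above the separated molecules, in electronic energy at B3LYP-D3(BJ)/def2-SVP in the gas phase. Between the two sides the calculation finds a -72.4 kcal/mol reaction energy between the separate, relaxed molecules of the two sides, in electronic energy at B3LYP-D3(BJ)/def2-SVP in the gas phase.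

Three single points on those structures come next, beginning with the level whose functional bears the same name. That single point yields a barrier that comes to 18.2 kcal/mol above the separated molecules, in electronic energy at B3LYP/6-31G(d)//B3LYP-D3(BJ)/def2-SVP in the gas phase. Its figure for the two sides is a -61.2 kcal/mol reaction energy between the separate, relaxed molecules of the two sides, in electronic energy at B3LYP/6-31G(d)//B3LYP-D3(BJ)/def2-SVP in the gas phase. Set against B3LYP-D3(BJ)/def2-SVP, B3LYP/6-31G(d)//B3LYP-D3(BJ)/def2-SVP raises the barrier, counted from the separated molecules, by 9.8 kcal/mol; both barriers are in electronic energy in the gas phase.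

Another functional and another basis set come next. Here the step has a barrier that comes to 14.0 kcal/mol above the separated molecules, in electronic energy at M06-2X/def2-TZVP//B3LYP-D3(BJ)/def2-SVP in the gas phase. For the two sides the same single point yields a -68.9 kcal/mol reaction energy between the separate, relaxed molecules of the two sides, in electronic energy at M06-2X/def2-TZVP//B3LYP-D3(BJ)/def2-SVP in the gas phase. Set against B3LYP-D3(BJ)/def2-SVP, M06-2X/def2-TZVP//B3LYP-D3(BJ)/def2-SVP raises the barrier, counted from the separated molecules, by 5.6 kcal/mol; both barriers are in electronic energy in the gas phase.

The remaining single point pairs a further functional with the basis set of the geometry's own level. It brings a barrier that comes to 12.8 kcal/mol above the separated molecules, in electronic energy at ωB97X-D/def2-SVP//B3LYP-D3(BJ)/def2-SVP in the gas phase. Its counterpart for the two sides is a -78.8 kcal/mol reaction energy between the separate, relaxed molecules of the two sides, in electronic energy at ωB97X-D/def2-SVP//B3LYP-D3(BJ)/def2-SVP in the gas phase. Set against B3LYP-D3(BJ)/def2-SVP, ωB97X-D/def2-SVP//B3LYP-D3(BJ)/def2-SVP raises the barrier, counted from the separated molecules, by 4.4 kcal/mol; both barriers are in electronic energy in the gas phase.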